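In `CN(C)C(=O)[CH:5]=[N+:4]=[N-:9].COC[C:6]#[N:8]>>COC[C:6]1=[N:8][N:9]=[N:4][C@@H:5]1C(=O)N(C)C`, two bonds have to be made, C5-C6 and N9-N8. The step drawn here, read from left to right, is a 1,3-dipolar cycloaddition of a diazo compound to a nitrile. None of the drawn bonds has to be broken outright: C5-N4 drops to a single bond and C6-N8 drops to a double bond. The diazo compound carries a dimethylamide group on C5, attached through its carbonyl carbon, and C5 also holds one hydrogen. N4, the central nitrogen of the diazo unit, bears the formal positive charge, and the terminal nitrogen N9 bears the formal negative charge. The nitrile carries a methoxymethyl group on C6, and N8 is its terminal nitrogen. New in the product is a five-membered ring of two carbons and three nitrogens, with N8, N9 and N4 in an unbroken chain and no formal charges left. C5 is now a stereocentre, bearing the hydrogen and the dimethylamide group and bonded to both N4 and C6. C6 bears the methoxymethyl group and is doubly bonded to N8. Counted from the separated molecules: electronic energies, gas phase, geometries from B3LYP-D3(BJ)/def2-SVP throughout. 26.1 kcal/mol at M06-2X/def2-TZVP, 24.0 kcal/mol at ωB97M-V/def2-TZVP: this step's barrier moves by -2.1 kcal/mol between the two. The 55 steps of its class computed alike show -1.9 kcal/mol in the median for that change, eight of ten between -2.9 kcal/mol and -1.0 kcal/mol: this step lies inside that span. For a next step of this class computed alike, add the class's median to its barrier at M06-2X/def2-TZVP and allow 1.0 kcal/mol either way for the barrier at ωB97M-V/def2-TZVP: the sum lay that near in eight of ten or more of the steps counted. Taken as it is, this step's barrier at M06-2X/def2-TZVP misses the one at ωB97M-V/def2-TZVP by 2.1 kcal/mol; with the median added it reads 24.2 kcal/mol and misses by 0.2 kcal/mol: within the allowance. This step is one of the 55 steps counted.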